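`CS(=O)(=O)[N:9]=[N+:3]=[N-:2].CC[C:7](C)=[CH2:4]`

A ring of five reacting atoms, N9, N3, N2, C7 and C4, stands at the saddle point of the step `CS(=O)(=O)[N:9]=[N+:3]=[N-:2].CC[C:7](C)=[CH2:4]>>CC[C@:7]1(C)[N:2]=[N:3][N:9](S(C)(=O)=O)[CH2:4]1`. The step drawn here, read from left to right, is a 1,3-dipolar cycloaddition of an azide to an alkene. On the left of the arrow, the azide chain runs N9, N3, N2, and N9 carries the methanesulfonyl group. The alkene has C4 as its methylene end, while C7 carries a methyl and an ethyl group. On the right of the arrow, N9 is joined to C4 and N2 to C7, so a ring closes through N3. Two bonds form, N9-C4 and N2-C7. N9-N3 drops to a single bond, and C4-C7 drops to a single bond.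

The saddle point and the minima on both sides were optimised at B3LYP-D3(BJ)/def2-SVP. Every other level named below is a single point on those geometries. Two questions are open. How high is the barrier of this step at each level, and how far apart do the numbers lie? What reaction energy does each level assign to the same two sides? The level is B3LYP-D3(BJ)/def2-SVP in the gas phase, the energies are given in electronic energy and a barrier is counted from the separated molecules, unless something else is named. Four further levels stand beside the geometry's own, and they are taken in turn, one basis set after another, with a second functional name at the end.

What does the first single point do to the barrier? Set against B3LYP-D3(BJ)/def2-SVP, B3LYP/6-31G(d)//B3LYP-D3(BJ)/def2-SVP raises the barrier, counted from the separated molecules, by 7.3 kcal/mol; both barriers are in electronic energy in the gas phase. The next single point keeps the functional name of that level and changes the basis set. Set against B3LYP-D3(BJ)/def2-SVP, B3LYP/def2-SVP//B3LYP-D3(BJ)/def2-SVP raises the barrier, counted from the separated molecules, by 8.4 kcal/mol; both barriers are in electronic energy in the gas phase. Then comes a level whose name differs from that of the geometry's own level in the basis set alone. Set against B3LYP-D3(BJ)/def2-SVP, B3LYP-D3(BJ)/def2-TZVP//B3LYP-D3(BJ)/def2-SVP raises the barrier, counted from the separated molecules, by 4.6 kcal/mol; both barriers are in electronic energy in the gas phase. The final level carries another functional name on the same basis set. Set against B3LYP-D3(BJ)/def2-SVP, M06-2X/def2-TZVP//B3LYP-D3(BJ)/def2-SVP raises the barrier, counted from the separated molecules, by 9.6 kcal/mol; both barriers are in electronic energy in the gas phase.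

The barriers themselves now follow in the same order of levels, with the geometry's own at the head. On the geometries optimised at B3LYP-D3(BJ)/def2-SVP, the saddle point's and those of the minima on both sides, the barrier in electronic energy above the separated molecules in the gas phase comes to 13.5 kcal/mol at B3LYP-D3(BJ)/def2-SVP, 20.8 kcal/mol at B3LYP/6-31G(d), 21.9 kcal/mol at B3LYP/def2-SVP, 18.1 kcal/mol at B3LYP-D3(BJ)/def2-TZVP and 23.1 kcal/mol at M06-2X/def2-TZVP.

Now the two ends of the path: the azide and the alkene on one side, the ring compound on the other. The calculation assigns the step a reaction energy that comes to -29.8 kcal/mol between the separate, relaxed molecules of the two sides, in electronic energy at B3LYP-D3(BJ)/def2-SVP in the gas phase. The first of the single points yields a reaction energy that comes to -22.5 kcal/mol between the separate, relaxed molecules of the two sides, in electronic energy at B3LYP/6-31G(d)//B3LYP-D3(BJ)/def2-SVP in the gas phase. The second yields a reaction energy that comes to -21.1 kcal/mol between the separate, relaxed molecules of the two sides, in electronic energy at B3LYP/def2-SVP//B3LYP-D3(BJ)/def2-SVP in the gas phase. The third brings a reaction energy that comes to -22.0 kcal/mol between the separate, relaxed molecules of the two sides, in electronic energy at B3LYP-D3(BJ)/def2-TZVP//B3LYP-D3(BJ)/def2-SVP in the gas phase. The series closes with a reaction energy that comes to -28.4 kcal/mol between the separate, relaxed molecules of the two sides, in electronic energy at M06-2X/def2-TZVP//B3LYP-D3(BJ)/def2-SVP in the gas phase.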